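You asked: in `F/[CH:3]=[CH:1]/[CH:7]=[C:6](/Cl)[CH3:8]>>F[CH2:3]/[CH:1]=[CH:7]\[C:6](Cl)=[CH2:8]`, how high is the barrier, and where does the moving hydrogen stand at the transition state?

On sight of the structures the forecaster pictured the hydrogen bridging the two ends of the chain in one cyclic arrangement, with no intermediate on the way. Let us go through it slowly, in the order somebody with only the drawing would. C8 is the methyl carbon, C6 carries the chlorine, and C3 carries the fluorine. On the left C1-C3 and C6-C7 are the double bonds; on the right C7-C1 and C8-C6 are. H8 moves from C8 to C3: H8-C8 breaks and H8-C3 forms. C1-C3 and C6-C7 drop to single bonds, while C7-C1 and C8-C6 rise to double bonds.

As drawn, from left to right, this step is a [1,5]-sigmatropic hydrogen shift.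

How high should such a climb be? The forecaster reasoned that the chain would have to bend into a closed arrangement and that a carbon-hydrogen bond would have to be partly broken at the top. Those two demands were thought to set the height of the barrier. The forecaster argued that the two halogens would withdraw density from the delocalized electrons and so add to that height.

Where should the hydrogen stand at the top? The forecaster judged that the product would be the poorer end of the step because it would put fluorine on a saturated carbon and give up the more substituted internal double bond. That should push the saddle point slightly toward the product, with the forming bond to C3 a little shorter than the breaking bond to C8. The forecaster expected an essentially central transition state all the same because the shift would stay cyclic and close to symmetric. It expected the hydrogen to sit roughly midway between the two carbons.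

Now to the calculation. The saddle point has a single imaginary frequency of 1608i cm-1, and the path has a single stage.

Take the bond that goes. The calculation starts from H8-C8 at 1.10 Å at the reactant end of the path and arrives at H8-C8 at 1.44 Å at the transition state. The forecast of 1.45 Å for H8-C8 turned out 0.01 Å too long, which counts as a hit.

Next, the bond that comes. The optimised structure ends the path with H8-C3 at 1.10 Å at the product end of the path, and its saddle point has H8-C3 at 1.42 Å at the transition state. The forecast of 1.42 Å for H8-C3 turned out exactly right, which counts as a hit. Set side by side, H8-C3 at the transition state, 1.42 Å, and H8-C8, 1.44 Å, are about the same.

One convention for what comes now: by bond order is meant the Wiberg bond order in the IAO basis, by charge the IAO charge, at B3LYP-D3(BJ)/def2-SVP. How far have the bonds come, then? The two bonds to hydrogen stand at an H8-C3 bond order of 0.46 at the transition state and an H8-C8 bond order of 0.45. The chain bonds drawn single on the left show a C8-C6 bond order of 1.37 and a C7-C1 bond order of 1.48. The chain bonds drawn double on the left show a C6-C7 bond order of 1.41 and a C1-C3 bond order of 1.32. Measured as a way travelled, H8-C3 has covered 49% of the way to its product bond order, and H8-C8 has covered 53% of the way to its product bond order. The two forming and breaking bonds have made 51% of their change in bond order on average, and the calculation adds a synchronicity of 0.97 at the transition state. H8-C8 and H8-C3 are about equally far along at the transition state. The blind forecast that the transition state would be central holds: this is a central transition state.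

Now the charges, atom by atom. The carbon that gives up the hydrogen carries -0.40 e on C8 at the reactant end of the path and -0.35 e on C8 at the transition state. The carbon that receives it carries 0.15 e on C3 at the reactant end of the path and 0.08 e on C3 at the transition state. The travelling atom itself shows 0.14 e on H8 at the reactant end of the path and 0.14 e on H8 at the transition state.

That leaves the height of the climb, your main question. Energies are given in electronic energy at ωB97M-V/def2-TZVP//B3LYP-D3(BJ)/def2-SVP in the gas phase and a barrier is counted from the reactant at its lowest located minimum, unless something else is named. And the surroundings? At B3LYP-D3(BJ)/def2-SVP, in electronic energy, the SMD (solvation model based on density) continuum model of toluene in place of the gas phase moves the barrier, counted from the reactant at its lowest located minimum, by 0.3 kcal/mol: the two values count as about the same. At B3LYP-D3(BJ)/def2-SVP, in electronic energy, the SMD (solvation model based on density) continuum model of acetonitrile in place of the gas phase moves the barrier, counted from the reactant at its lowest located minimum, by 0.4 kcal/mol: the two values count as about the same. Now the barrier itself: the barrier in electronic energy above the reactant at its lowest located minimum in the gas phase, always with the saddle point and the minima on both sides as optimised at B3LYP-D3(BJ)/def2-SVP, comes to 37.8 kcal/mol at B3LYP-D3(BJ)/def2-SVP, 38.4 kcal/mol at B3LYP-D3(BJ)/def2-TZVP, 40.2 kcal/mol at M06-2X/6-311+G(d,p), 41.1 kcal/mol at M06-2X/6-31G(d) and 40.5 kcal/mol at ωB97M-V/def2-TZVP. The blind forecast of 36.0 kcal/mol for the barrier in electronic energy above the reactant at its lowest located minimum at ωB97M-V/def2-TZVP//B3LYP-D3(BJ)/def2-SVP in the gas phase turned out 4.5 kcal/mol too low.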